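Take the drawing first: `Cl[C:5]#[N+:4][N-:7]c1ccccc1.C[C:8]#[C:2]c1ccoc1>>C[c:8]1[n:7](-c2ccccc2)[n:4][c:5](Cl)[c:2]1-c1ccoc1`. On the left, the nitrile imine has a chlorine on C5 and a phenyl ring on N7, with N4 between them. As drawn, C5 is triple-bonded to N4, N4 carries the positive formal charge and N7 the negative one. The alkyne has a methyl group on C8 and a furan ring on C2, and those two carbons share the triple bond. Every reacting atom in these two molecules therefore has a group beside it, apart from N4, which has none of its own.

Two bonds must form, C5-C2 and N7-C8, so a new ring closes. On the right, that ring has five members, with N4 and N7 next to each other. Chlorine remains on C5, methyl on C8, phenyl on N7 and furan on C2.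

The step drawn here, read from left to right, is a 1,3-dipolar cycloaddition of a nitrile imine to an alkyne.

The saddle point and the minima on both sides were optimised at B3LYP-D3(BJ)/def2-SVP, and at the saddle point the reacting atoms form a ring of five atoms. Every other level here is a single point on those same structures.

When I plan a reaction I want a barrier, and a barrier always comes with a level attached. How far does the number shift from one level to the next, and which way? How high is the barrier at each level? And what energy does the whole step carry?

The setting, unless another is named: electronic energy, B3LYP-D3(BJ)/def2-SVP, the gas phase; a barrier is measured from the separated molecules.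

The shifts come first. Set against B3LYP-D3(BJ)/def2-SVP, B3LYP/6-31G(d)//B3LYP-D3(BJ)/def2-SVP raises the barrier, counted from the separated molecules, by 7.9 kcal/mol, both in electronic energy in the gas phase. The correction inside the geometry's own level has a shift of its own: at B3LYP-D3(BJ)/def2-SVP, in electronic energy, the D3(BJ) dispersion term lowers the barrier, counted from the separated molecules, by 9.4 kcal/mol. Moving on to a different name and a different basis set, set against B3LYP-D3(BJ)/def2-SVP, M06-2X/def2-TZVP//B3LYP-D3(BJ)/def2-SVP raises the barrier, counted from the separated molecules, by 5.8 kcal/mol, both in electronic energy in the gas phase. Last of the shifts, set against B3LYP-D3(BJ)/def2-SVP, PBE0-D3(BJ)/def2-TZVP//B3LYP-D3(BJ)/def2-SVP raises the barrier, counted from the separated molecules, by 2.1 kcal/mol, both in electronic energy in the gas phase.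

As for the barriers themselves, keeping the structures of the saddle point and of the minima on both sides as B3LYP-D3(BJ)/def2-SVP gave them, the barrier in electronic energy above the separated molecules in the gas phase is 2.6 kcal/mol at B3LYP-D3(BJ)/def2-SVP, 10.5 kcal/mol at B3LYP/6-31G(d), 12.0 kcal/mol at B3LYP/def2-SVP, 8.4 kcal/mol at M06-2X/def2-TZVP and 4.7 kcal/mol at PBE0-D3(BJ)/def2-TZVP.

Now the step as a whole, from the separate molecules to the finished ring.

The calculation assigns the step a -109.9 kcal/mol reaction energy in electronic energy between the separate, relaxed molecules of the two sides at B3LYP-D3(BJ)/def2-SVP in the gas phase. Beside it stands a -100.4 kcal/mol reaction energy in electronic energy between the separate, relaxed molecules of the two sides at B3LYP/6-31G(d)//B3LYP-D3(BJ)/def2-SVP in the gas phase. Next comes a -99.3 kcal/mol reaction energy in electronic energy between the separate, relaxed molecules of the two sides at B3LYP/def2-SVP//B3LYP-D3(BJ)/def2-SVP in the gas phase. Then there is a -109.3 kcal/mol reaction energy in electronic energy between the separate, relaxed molecules of the two sides at M06-2X/def2-TZVP//B3LYP-D3(BJ)/def2-SVP in the gas phase. The last entry is a -113.8 kcal/mol reaction energy in electronic energy between the separate, relaxed molecules of the two sides at PBE0-D3(BJ)/def2-TZVP//B3LYP-D3(BJ)/def2-SVP in the gas phase.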